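A urea carbonyl and a formyl group sit on the two nitrogens of a hydrazine link: `N[C:1](=O)[NH:6]N[CH:4]=[O:8]>>N[C:1](=O)[O:8][CH:4]1N[NH:6]1`. Its class: steps of two public data sets, computed anew, in which bonds between the same elements form, break and change their order in the same pattern. Read from left to right, the reactant `N[C:1](=O)[NH:6]N[CH:4]=[O:8]` opens with an amino group on C1. C1 also carries a carbonyl oxygen, and its third neighbour is N6, which bears one hydrogen. N6 is bonded to a second nitrogen, which has no label. That second nitrogen bears one hydrogen of its own and is bonded to C4. C4 is the formyl carbon: it bears one hydrogen and is double-bonded to O8. C1 and C4 are therefore two carbonyl carbons three bonds apart along the chain, and neither atom carries a carbon substituent. No atom on either side of the arrow has a formal charge. Product and reactant have the same atoms, so nothing leaves in this step, and no hydrogen changes its place.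

Two bonds form, one breaks and one changes its order. N6-C1 breaks, which detaches the urea carbonyl from the hydrazine nitrogen. C1-O8 forms, which gives that carbonyl carbon a new oxygen neighbour. N6-C4 forms, and C4-O8 drops to a single bond. At the saddle point the reacting atoms C1, N6, C4 and O8 form a ring of four atoms.

New in the product `N[C:1](=O)[O:8][CH:4]1N[NH:6]1` is a three-membered ring of C4, N6 and the second nitrogen, a diaziridine. Its carbon C4 now bears O8, and O8 links it to C1 as a carbamate, with the amino group and carbonyl oxygen still on C1.

Counted from the minimum at the reactant end of the path: electronic energies, gas phase, geometries from B3LYP-D3(BJ)/def2-SVP throughout. At B3LYP/def2-SVP this step's barrier is 80.0 kcal/mol, at B3LYP-D3(BJ)/def2-SVP 79.3 kcal/mol: a move by -0.7 kcal/mol. That move has a median of -0.3 kcal/mol in its class (96 steps computed alike) and runs from -1.0 kcal/mol to +0.2 kcal/mol in eight of ten: this step lies inside that span. A small median move, -0.3 kcal/mol: what counts on a next step of this class computed alike is the allowance, 0.7 kcal/mol around the barrier at B3LYP/def2-SVP with the median added: it held in eight of ten or more of these steps. For this step the sum is 79.7 kcal/mol and the barrier at B3LYP-D3(BJ)/def2-SVP 79.3 kcal/mol: 0.4 kcal/mol apart, within the allowance; taken as it is, the barrier at B3LYP/def2-SVP misses that at B3LYP-D3(BJ)/def2-SVP by 0.7 kcal/mol; this step is one of the 96 steps counted.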